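Start with the groups on and next to the reacting atoms in this reaction, and read them with me: `C[CH:8](C)[CH3:2].N/[CH:6]=[CH:3]/N>>C[C:8](C)=[CH2:2].N[CH2:6][CH2:3]N`. A class means here the same pattern of bonds that form, break or change their order, between the same elements; its members are steps of two public data sets, computed anew.

The left-hand molecule is isobutane, and you see its central carbon, C8, with three carbon neighbours and one hydrogen, H8. Two of those neighbours are plain methyl groups that take no part in the bond changes. The third neighbour, C2, is a methyl group too, and one of its hydrogens will be called H2. What is the partner? It is an ethene with an amino group on each carbon, drawn trans: C3 bears one amino group and one hydrogen, C6 bears the other amino group and one hydrogen, and C3 and C6 share the double bond.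

So what must change? You have two hydrogens to move, from the alkane to the alkene. H8 leaves C8 and H2 leaves C2: C8-H8 breaks and C2-H2 breaks. H8 lands on C3 and H2 lands on C6: H8-C3 forms and H2-C6 forms. Meanwhile C8-C2 rises to a double bond, and C3-C6 drops to a single bond. Where do the reacting atoms stand at the saddle point? They form a ring of six atoms: C8, H8, C3, C6, H2 and C2.

What do you have at the end? You have isobutene, whose new double bond joins C8, still bearing its two methyl groups, to C2, now a methylene end; and you have ethylenediamine, in which C3 and C6 each carry a new hydrogen beside their amino group.

Both barriers are electronic energies in the gas phase, counted from the separated molecules, on geometries from B3LYP-D3(BJ)/def2-SVP. 56.6 kcal/mol at M06-2X/def2-TZVP, 56.6 kcal/mol at ωB97M-V/def2-TZVP: this step's barrier moves by 0.0 kcal/mol between the two. Among the 71 steps of its class computed alike the median move is +0.4 kcal/mol; between -0.2 kcal/mol and +1.1 kcal/mol lie eight of ten: this step lies inside that span. The class's median move, +0.4 kcal/mol, is small: what counts on a next step of this class computed alike is the allowance: the barrier at M06-2X/def2-TZVP with the median added came within 0.7 kcal/mol of the barrier at ωB97M-V/def2-TZVP in eight of ten or more of these steps. This step's own sum, 57.0 kcal/mol, misses its barrier at ωB97M-V/def2-TZVP by 0.4 kcal/mol: within the allowance; with nothing added the two barriers lie 0.0 kcal/mol apart; this step is one of the 71 steps counted.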